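The new bonds to be made in `CC(C)[N:4]=[N+:7]=[N-:2].C[C:6](C1CC1)=[CH2:5]>>CC(C)[N:4]1[N:7]=[N:2][C@:6](C)(C2CC2)[CH2:5]1` are N4-C5 and N2-C6. As drawn, nothing breaks outright, yet N4-N7 drops to a single bond and C5-C6 drops to a single bond. As drawn, from left to right, this step is a 1,3-dipolar cycloaddition of an azide to an alkene. The isopropyl group stands on N4, C5 is a methylene end, and C6 carries a methyl group and a cyclopropyl group. The product holds a ring of five atoms: N4, N7, N2, C6 and C5.

At the saddle point the reacting atoms form a ring of five atoms. That saddle point and the minima on both sides were optimised at B3LYP-D3(BJ)/def2-SVP, and every other level in this discussion is a single point on those geometries. Two questions are open. How high is the barrier to this cycloaddition step at each level? And how far does the number differ from one level to another?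

Energies are given in electronic energy at B3LYP-D3(BJ)/def2-SVP in the gas phase and a barrier is counted from the separated molecules, unless something else is named. The first level to visit keeps the dispersion term and exchanges the basis set. With B3LYP-D3(BJ)/def2-SVP as the reference, B3LYP-D3(BJ)/6-31G(d)//B3LYP-D3(BJ)/def2-SVP moves the barrier, counted from the separated molecules, by no more than 1.0 kcal/mol, in electronic energy in the gas phase: the two values count as about the same. Next comes the dispersion term itself, at the basis set of the geometry's own level. At B3LYP-D3(BJ)/def2-SVP, in electronic energy, the D3(BJ) dispersion term lowers the barrier, counted from the separated molecules, by 7.8 kcal/mol. The following level carries neither the dispersion term nor the original basis set. With B3LYP-D3(BJ)/def2-SVP as the reference, B3LYP/6-31G(d)//B3LYP-D3(BJ)/def2-SVP gives a barrier, counted from the separated molecules, that is 6.8 kcal/mol higher, in electronic energy in the gas phase. Two levels remain, each with another functional and a third basis set. With B3LYP-D3(BJ)/def2-SVP as the reference, ωB97M-V/def2-TZVP//B3LYP-D3(BJ)/def2-SVP gives a barrier, counted from the separated molecules, that is 6.1 kcal/mol higher, in electronic energy in the gas phase. For the other level of this pair, with B3LYP-D3(BJ)/def2-SVP as the reference, ωB97X-D/def2-TZVP//B3LYP-D3(BJ)/def2-SVP gives a barrier, counted from the separated molecules, that is 8.3 kcal/mol higher, in electronic energy in the gas phase.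

How high, then, is the barrier itself? The series starts from a 15.3 kcal/mol barrier in electronic energy above the separated molecules at B3LYP-D3(BJ)/def2-SVP in the gas phase. Beside it stands a 14.3 kcal/mol barrier in electronic energy above the separated molecules at B3LYP-D3(BJ)/6-31G(d)//B3LYP-D3(BJ)/def2-SVP in the gas phase. With the dispersion term removed, the calculation has a 23.1 kcal/mol barrier in electronic energy above the separated molecules at B3LYP/def2-SVP//B3LYP-D3(BJ)/def2-SVP in the gas phase. The next entry is a 22.1 kcal/mol barrier in electronic energy above the separated molecules at B3LYP/6-31G(d)//B3LYP-D3(BJ)/def2-SVP in the gas phase. The pair of remaining levels brings a 21.4 kcal/mol barrier in electronic energy above the separated molecules at ωB97M-V/def2-TZVP//B3LYP-D3(BJ)/def2-SVP in the gas phase. Its partner gives a 23.6 kcal/mol barrier in electronic energy above the separated molecules at ωB97X-D/def2-TZVP//B3LYP-D3(BJ)/def2-SVP in the gas phase.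

Now the other end of the path: what separates the ring product from the azide and the alkene at these same levels? The series opens with a reaction energy that comes to -29.0 kcal/mol in electronic energy between the separate, relaxed molecules of the two sides at B3LYP-D3(BJ)/def2-SVP in the gas phase. Beside it stands a reaction energy that comes to -29.8 kcal/mol in electronic energy between the separate, relaxed molecules of the two sides at B3LYP-D3(BJ)/6-31G(d)//B3LYP-D3(BJ)/def2-SVP in the gas phase. With the dispersion term removed, the calculation has a reaction energy that comes to -21.2 kcal/mol in electronic energy between the separate, relaxed molecules of the two sides at B3LYP/def2-SVP//B3LYP-D3(BJ)/def2-SVP in the gas phase. The next entry is a reaction energy that comes to -22.1 kcal/mol in electronic energy between the separate, relaxed molecules of the two sides at B3LYP/6-31G(d)//B3LYP-D3(BJ)/def2-SVP in the gas phase. The pair of remaining levels brings a reaction energy that comes to -31.7 kcal/mol in electronic energy between the separate, relaxed molecules of the two sides at ωB97M-V/def2-TZVP//B3LYP-D3(BJ)/def2-SVP in the gas phase. Its partner gives a reaction energy that comes to -28.7 kcal/mol in electronic energy between the separate, relaxed molecules of the two sides at ωB97X-D/def2-TZVP//B3LYP-D3(BJ)/def2-SVP in the gas phase.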